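A: Here is the step as drawn: `O=[N+]([O-])c1cccc([C:9]2=[CH:8][CH2:7][S:5][CH:6]=[CH:4]2)c1>>O=[N+]([O-])c1cccc(/[C:9]([CH:8]=[CH2:7])=[CH:4]/[CH:6]=[S:5])c1`. The left-hand structure holds a six-membered ring with one sulfur atom in it. A nitrophenyl group stands on C9, and C9 is double-bonded to C8. C8 carries the methylene carbon C7, and C7 is bonded to S5. On its other side S5 is bonded to C6, a ring carbon with one hydrogen, and C6 is double-bonded to C4.

B: And the groups at the two ends of the bond that goes?

A: S5-C7 breaks, and it is the one bond drawn as breaking. S5 keeps C6, while C7 keeps C8. On the right-hand side the chain ends in sulfur at one terminus and a methylene end at the other, and the nitrophenyl group is still on C9.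

B: What do the drawings demand of the remaining ring bonds?

A: S5-C6 rises to a double bond. C7-C8 rises to a double bond, and so does C9-C4. C8-C9 drops to a single bond, and C4-C6 drops to a single bond.

The step drawn here, read from left to right, is a six-electron ring opening of a 2H-thiopyran, in which the bond from sulfur to the saturated ring carbon breaks, to an open-chain thiocarbonyl compound with a cis middle double bond.

B: Then the open questions. How high is the saddle point above the ring? Does that height change when the same geometries go to other levels? Does a continuum medium move it? And where does the path end?

A: What follows is electronic energy at ωB97M-V/def2-TZVP on geometries from B3LYP-D3(BJ)/def2-SVP in the gas phase wherever nothing else is named, with each barrier counted from the reactant at its lowest located minimum.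

B: How high, on those terms?

A: The ring opening faces a 31.2 kcal/mol barrier at ωB97M-V/def2-TZVP//B3LYP-D3(BJ)/def2-SVP in the gas phase, in electronic energy, above the reactant at its lowest located minimum.

B: Same saddle point, same minima, other levels: what do they give?

A: With the saddle point and the minima on both sides kept as optimised at B3LYP-D3(BJ)/def2-SVP, the barrier in electronic energy above the reactant at its lowest located minimum in the gas phase comes to 23.3 kcal/mol at B3LYP-D3(BJ)/def2-SVP, 23.8 kcal/mol at B3LYP-D3(BJ)/def2-TZVP, 29.4 kcal/mol at M06-2X/6-31G(d), 29.1 kcal/mol at ωB97X-D/6-311+G(d,p) and 31.2 kcal/mol at ωB97M-V/def2-TZVP.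

B: Against the level that made the geometries, where do the others stand?

A: Taking them in turn, with B3LYP-D3(BJ)/def2-SVP as the reference, B3LYP-D3(BJ)/def2-TZVP//B3LYP-D3(BJ)/def2-SVP moves the barrier, counted from the reactant at its lowest located minimum, by no more than 0.5 kcal/mol, which counts as about the same, in electronic energy in the gas phase. Then, with B3LYP-D3(BJ)/def2-SVP as the reference, M06-2X/6-31G(d)//B3LYP-D3(BJ)/def2-SVP gives a barrier, counted from the reactant at its lowest located minimum, that is 6.1 kcal/mol higher, in electronic energy in the gas phase. And with B3LYP-D3(BJ)/def2-SVP as the reference, ωB97X-D/6-311+G(d,p)//B3LYP-D3(BJ)/def2-SVP gives a barrier, counted from the reactant at its lowest located minimum, that is 5.8 kcal/mol higher, in electronic energy in the gas phase.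

B: Now the continuum media.

A: The barrier, counted from the reactant at its lowest located minimum, moves by 0.1 kcal/mol, which counts as about the same, on the way from the gas phase into a conductor-like polarizable continuum model of acetonitrile, at B3LYP-D3(BJ)/def2-SVP, in electronic energy. In turn, the barrier, counted from the reactant at its lowest located minimum, moves by 0.0 kcal/mol, which counts as about the same, on the way from the gas phase into the SMD (solvation model based on density) continuum model of acetonitrile, at B3LYP-D3(BJ)/def2-SVP, in electronic energy. For the other solvent, the barrier, counted from the reactant at its lowest located minimum, moves by 0.0 kcal/mol, which counts as about the same, on the way from the gas phase into a conductor-like polarizable continuum model of toluene, at B3LYP-D3(BJ)/def2-SVP, in electronic energy, and the barrier, counted from the reactant at its lowest located minimum, moves by 0.0 kcal/mol, which counts as about the same, on the way from the gas phase into the SMD (solvation model based on density) continuum model of toluene, at B3LYP-D3(BJ)/def2-SVP, in electronic energy.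

B: Where does the step lead?

A: The open chain has a reaction energy of 27.2 kcal/mol at ωB97M-V/def2-TZVP//B3LYP-D3(BJ)/def2-SVP in the gas phase, in electronic energy, between the minima at the two ends of the path. The same pair of minima shows a reaction energy of 21.7 kcal/mol at B3LYP-D3(BJ)/def2-SVP in the gas phase, in electronic energy, between the minima at the two ends of the path.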